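`C[C:4](=[O:6])[O:8][CH2:1][CH2:3]c1ccc(C(F)(F)F)cc1`

The bonds in this case change within a ring of six atoms at the saddle point: H3, C3, C1, O8, C4 and O6. The reaction as drawn is `C[C:4](=[O:6])[O:8][CH2:1][CH2:3]c1ccc(C(F)(F)F)cc1>>C[C:4]([OH:6])=[O:8].FC(F)(F)c1ccc([CH:3]=[CH2:1])cc1`. The step drawn here, read from left to right, is an ester pyrolysis (syn elimination of an acid from a carboxylic or carbonic ester). In the reactant, O8 links the carbonyl carbon C4 to the methylene carbon C1. C3 is the neighbouring carbon, and it carries a benzene ring with a trifluoromethyl group at its para position. O6 is the carbonyl oxygen. One bond forms and two break: H3-O6 forms, H3-C3 breaks and C1-O8 breaks. In the drawn products, C3-C1 rises to a double bond, O8-C4 rises to a double bond and C4-O6 drops to a single bond.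

The saddle point and the minima on both sides were optimised at B3LYP-D3(BJ)/def2-SVP, and every other level is a single point on those geometries. How high is the barrier at the level of the geometries? What does each of the other levels give for this saddle point? And how far does each value lie from that reference?

What follows is electronic energy at B3LYP-D3(BJ)/def2-SVP in the gas phase, with each barrier counted from the minimum at the reactant end of the path, wherever nothing else is named. For this step, the calculation arrives at a barrier that comes to 43.3 kcal/mol in electronic energy above the minimum at the reactant end of the path at B3LYP-D3(BJ)/def2-SVP in the gas phase. The single points begin with a barrier that comes to 46.9 kcal/mol in electronic energy above the minimum at the reactant end of the path at B3LYP/6-31G(d)//B3LYP-D3(BJ)/def2-SVP in the gas phase. Next stands a barrier that comes to 49.0 kcal/mol in electronic energy above the minimum at the reactant end of the path at M06-2X/6-311+G(d,p)//B3LYP-D3(BJ)/def2-SVP in the gas phase. The series continues with a barrier that comes to 43.8 kcal/mol in electronic energy above the minimum at the reactant end of the path at PBE0-D3(BJ)/def2-TZVP//B3LYP-D3(BJ)/def2-SVP in the gas phase. Another single point yields a barrier that comes to 47.3 kcal/mol in electronic energy above the minimum at the reactant end of the path at ωB97M-V/def2-TZVP//B3LYP-D3(BJ)/def2-SVP in the gas phase. The series closes with a barrier that comes to 47.4 kcal/mol in electronic energy above the minimum at the reactant end of the path at ωB97X-D/def2-TZVP//B3LYP-D3(BJ)/def2-SVP in the gas phase.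

Now the reaction energies, taken in the same order of levels. The reference value is a reaction energy that comes to 8.2 kcal/mol in electronic energy between the minima at the two ends of the path at B3LYP-D3(BJ)/def2-SVP in the gas phase. The single points open with a reaction energy that comes to 11.0 kcal/mol in electronic energy between the minima at the two ends of the path at B3LYP/6-31G(d)//B3LYP-D3(BJ)/def2-SVP in the gas phase. Next comes a reaction energy that comes to 9.2 kcal/mol in electronic energy between the minima at the two ends of the path at M06-2X/6-311+G(d,p)//B3LYP-D3(BJ)/def2-SVP in the gas phase. The following entry is a reaction energy that comes to 9.5 kcal/mol in electronic energy between the minima at the two ends of the path at PBE0-D3(BJ)/def2-TZVP//B3LYP-D3(BJ)/def2-SVP in the gas phase. The calculation then supplies a reaction energy that comes to 9.0 kcal/mol in electronic energy between the minima at the two ends of the path at ωB97M-V/def2-TZVP//B3LYP-D3(BJ)/def2-SVP in the gas phase. The final entry is a reaction energy that comes to 8.9 kcal/mol in electronic energy between the minima at the two ends of the path at ωB97X-D/def2-TZVP//B3LYP-D3(BJ)/def2-SVP in the gas phase.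

What separates each barrier from the reference for this saddle point? The shifts run through the levels in the order used above. To begin, with B3LYP-D3(BJ)/def2-SVP as the reference, B3LYP/6-31G(d)//B3LYP-D3(BJ)/def2-SVP gives a barrier, counted from the minimum at the reactant end of the path, that is 3.6 kcal/mol higher, in electronic energy in the gas phase. For the next single point, with B3LYP-D3(BJ)/def2-SVP as the reference, M06-2X/6-311+G(d,p)//B3LYP-D3(BJ)/def2-SVP gives a barrier, counted from the minimum at the reactant end of the path, that is 5.7 kcal/mol higher, in electronic energy in the gas phase. Turning to the third, with B3LYP-D3(BJ)/def2-SVP as the reference, PBE0-D3(BJ)/def2-TZVP//B3LYP-D3(BJ)/def2-SVP moves the barrier, counted from the minimum at the reactant end of the path, by no more than 0.5 kcal/mol, in electronic energy in the gas phase: the two values count as about the same. For the fourth, with B3LYP-D3(BJ)/def2-SVP as the reference, ωB97M-V/def2-TZVP//B3LYP-D3(BJ)/def2-SVP gives a barrier, counted from the minimum at the reactant end of the path, that is 4.0 kcal/mol higher, in electronic energy in the gas phase. Finally, with B3LYP-D3(BJ)/def2-SVP as the reference, ωB97X-D/def2-TZVP//B3LYP-D3(BJ)/def2-SVP gives a barrier, counted from the minimum at the reactant end of the path, that is 4.1 kcal/mol higher, in electronic energy in the gas phase.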